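`C[C:4]#[CH:1].Fc1c(F)c(F)c([S:2][OH:9])c(F)c1F>>C[C:4](=[CH2:1])[S@:2](c1c(F)c(F)c(F)c(F)c1F)=[O:9]`

`C[C:4]#[CH:1].C1CCC([S:2][OH:9])C1>>C[C:4](=[CH2:1])[S@:2](C1CCCC1)=[O:9]`

As drawn, from left to right, either reaction is a syn addition of a sulfenic acid to an alkyne over five centres, giving the vinyl sulfoxide.

The one change between the two structures is the group on S2: the pentafluorophenyl member carries a pentafluorophenyl group there, and the cyclopentyl member a cyclopentyl group. The pentafluorophenyl group is a benzene ring with fluorine on each of its five free ring positions. The cyclopentyl group is a saturated ring of five carbons. In both members, one ring carbon of the group is bonded straight to S2. S2 is an atom that gains a bond, and the group sits directly on it. The fluorine atoms of the pentafluorophenyl member lie further off, on the ring carbons beyond that one.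

Both members use propyne, a three-carbon alkyne. Its end carbon C1 carries one hydrogen, and its inner carbon C4 carries the methyl group. The other molecule is the sulfenic acid, in which S2 holds the group and O9, and O9 holds H9. Two bonds form and one breaks: C1-H9 forms, C4-S2 forms, and O9-H9 breaks. C1-C4, a triple bond in the alkyne, is a double bond in the product. The sulfur-oxygen link, drawn single in the acid, is drawn double in the product. Each product has C4 bearing the methyl group and S2, with C1 now a methylene end, and S2 bearing the group, C4 and O9.

Both members' barriers are counted from the separated molecules; each structure is the one optimised in the gas phase, and the solvent model is laid on it by a single point; gaps of 1.0 kcal/mol or less are left uncalled; the numbers compared are electronic energies at B3LYP-D3(BJ)/def2-SVP.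

The pentafluorophenyl member's barrier stands at 10.5 kcal/mol and the cyclopentyl member's at 7.5 kcal/mol in the gas phase; the gap is 3.0 kcal/mol, and the lower barrier is the cyclopentyl member's.

In a conductor-like polarizable continuum model of acetonitrile one finds a barrier of 12.6 kcal/mol for the pentafluorophenyl member and of 10.2 kcal/mol for the cyclopentyl member; the cyclopentyl member's is the lower by 2.4 kcal/mol.

Set against the gas phase, the conductor-like model of acetonitrile moves the pentafluorophenyl member's barrier by +2.1 kcal/mol and the cyclopentyl member's by +2.7 kcal/mol; taken as the cyclopentyl member's barrier less the pentafluorophenyl member's, the gap is -3.0 kcal/mol in the gas phase and -2.4 kcal/mol in the conductor-like model of acetonitrile, a move of 0.6 kcal/mol.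

With 212 pairs of 169 reactions of this class counted, a barrier's move has a median size of 2.8 kcal/mol, a gap's move one of 0.3 kcal/mol, and eight of ten gaps move by no more than 0.8 kcal/mol; among the 99 pairs with a called gap in the gas phase the order is the same in the conductor-like model of acetonitrile for 84, the other way round for none and too close to call for 15; this pair is one of those counted.

For a further pair of this class, take the gap in the gas phase as the estimate of the gap in the conductor-like model of acetonitrile, usually to within 0.8 kcal/mol; the barriers themselves move at least twice as far: 2.8 kcal/mol in the median against 0.3 kcal/mol; these numbers are on the change of medium alone, not on how true the continuum model is.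

With 0.6 kcal/mol, the move of this pair's gap lies within the 0.8 kcal/mol that eight of ten keep; the cyclopentyl member has the lower barrier in the gas phase and in the conductor-like model of acetonitrile alike: the order holds.

How often such an estimate holds was counted on some computed cases of the class; for further cases it may hold less often.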